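`O=[C:9]=[CH:5]Cl.CCC[CH:8]=[O:6]>>CCC[C@@H:8]1[C@@H:5](Cl)[C:9](=O)[O:6]1`

`O=[C:9]=[CH:5]F.CCC[CH:8]=[O:6]>>CCC[C@H:8]1[C@H:5](F)[C:9](=O)[O:6]1`

The two reactions shown share their class: either one, taken from left to right as drawn, is a [2+2] cycloaddition of a ketene with a carbonyl compound to a beta-lactone.

The single change between the two reactions is the halogen on C5: chlorine in the chloro member, fluorine in the fluoro member. The left-hand side of each reaction holds two molecules: a ketene bearing that halogen, with a double bond between C5 and C9, and butanal, with a double bond between C8 and O6. The right-hand side holds one molecule, a beta-lactone, whose four-membered ring consists of C5, C8, O6 and C9. In both members, two new bonds appear on the right-hand side: C5-C8 forms and C9-O6 forms. C5-C9 drops to a single bond, and C8-O6 drops to a single bond. The halogen sits directly on C5, an atom whose bonds change: on the left-hand side C5 is a ketene carbon, and on the right-hand side it is the ring carbon bonded to C8 and C9.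

What is compared throughout is the electronic reaction energy in the gas phase; a difference of 1.0 kcal/mol or less is too close to call; above that, the lower reaction energy is the more negative or less positive one; structures are not part of the comparison: reactants and products are those optimised at B3LYP-D3(BJ)/def2-SVP for both levels; right-hand side less left-hand side, taken between the separate, relaxed molecules of the two sides: that is either member's reaction energy.

For the reaction energy at M06-2X/def2-TZVP the calculation returns -36.7 kcal/mol for the chloro member and -44.0 kcal/mol for the fluoro member; the difference comes to 7.3 kcal/mol, and the lower value belongs to the fluoro member.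

At ωB97M-V/def2-TZVP the reaction energy of the chloro member is -38.2 kcal/mol and that of the fluoro member -45.2 kcal/mol; the fluoro member's reaction energy is the lower of the two, by 7.0 kcal/mol.

The fluoro member's reaction energy less the chloro member's equals the energy of an exchange on paper, in which the fluoro member's reaction runs forwards and the chloro member's backwards.

Between M06-2X/def2-TZVP and ωB97M-V/def2-TZVP the shifts in reaction energy are -1.5 kcal/mol for the chloro member, -1.2 kcal/mol for the fluoro member; the difference was -7.3 kcal/mol and becomes -7.0 kcal/mol: a change of 0.3 kcal/mol.

From 357 reactions of this class 461 pairs were formed and counted: by size, reaction energies shift by 1.6 kcal/mol in the median and differences change by 0.3 kcal/mol; eight in ten differences change by no more than 0.5 kcal/mol; ranking is possible at M06-2X/def2-TZVP for 388 pairs: at ωB97M-V/def2-TZVP the ranking comes out the same in 384, opposite in none, too close to call in 4; this pair is part of that count.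

Given a further pair from this class, the difference at ωB97M-V/def2-TZVP can be put equal to the one at M06-2X/def2-TZVP, a rule that is off by 0.5 kcal/mol or less eight times out of ten; of the 388 ranked pairs the ranking survives in 384; for a single reaction energy the median shift is 1.6 kcal/mol, two times the difference's 0.3 kcal/mol or more; the accuracy of either level is not what these counts test.

For this pair the rule is off by 0.3 kcal/mol, a miss within the 0.5 kcal/mol that covers eight pairs in ten; at M06-2X/def2-TZVP as at ωB97M-V/def2-TZVP, the lower reaction energy belongs to the fluoro member.

How often such an estimate holds was counted on some computed cases of the class; for further cases it may hold less often.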